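The drawing comes first: `CC(C)(C)[C:5]#[N+:2][N-:8]C.C[Se][CH:3]=[CH2:4]>>C[Se][C@@H:3]1[C:5](C(C)(C)C)=[N:2][N:8](C)[CH2:4]1`. The forecaster thought at once of a linear dipole, with C5 and N8 as the end atoms that would carry the reacting orbitals. As drawn, from left to right, this step is a 1,3-dipolar cycloaddition of a nitrile imine to an alkene. Partner A is `C[N-:8][N+:2]#[C:5]C(C)(C)C`, which bears N2, C5 and N8, and partner B is `[CH2:4]=[CH:3][Se]C`, which bears C3 and C4.

I read the drawing myself before I go on. C5 carries the tert-butyl group and sits at one end of the chain C5, N2, N8. N2 carries the formal plus charge. N8 carries the formal minus charge and a methyl group. C3 carries the selenium with its own methyl group, and C4 is the methylene end of the double bond. Two bonds form: C5-C3 and N8-C4. C5-N2 drops to a double bond. C3-C4 drops to a single bond. The product holds a ring of five atoms: C3, C5, N2, N8 and C4. That much is settled by the structures, and I commit to it.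

Now the forecaster's line of thought. The forecaster reasoned that no bond would be broken outright, so the step should be strongly exothermic. The forecaster concluded that the transition state should sit early, with both new bonds still long. The forecaster argued that the tert-butyl group on C5 would meet C3 and its selenomethyl group, and that this encounter would push C5-C3 out and raise the barrier. The forecaster judged that the selenomethyl group would act as a pi donor and would enlarge the orbital coefficient on C4. It reasoned that the alkene would prefer to deliver C4 to C5, and that a path joining C5 to C3 would miss the best orbital match. The forecaster expected a fairly balanced pair of new bonds, with C5-C3 slightly longer than N8-C4. The forecaster expected the encounter and the mismatch to add to the barrier.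

That is the whole forecast. I put it down and open the calculation, beginning with the shape of the path. The path runs in one stage. Along the path C5-C3 and N8-C4 change together.

Next I take the geometry of the saddle point, one bond at a time. The optimised structure has C5-C3 at 2.36 Å at the transition state. The forecast of 2.32 Å for C5-C3 turned out 0.04 Å too short, which counts as a hit. In that same structure I find N8-C4 at 2.32 Å. The forecast of 2.24 Å for N8-C4 turned out 0.08 Å too short, which counts as a hit. For scale I look at the closed ring, which has C5-C3 at 1.51 Å at the product end of the path and N8-C4 at 1.46 Å.

How far have the new bonds come? I fix the scale: the charges are IAO charges and the bond orders are of Wiberg's kind, in the IAO basis, at B3LYP-D3(BJ)/def2-SVP. At the saddle point the calculation assigns a bond order of 0.26 for C5-C3 at the transition state and a bond order of 0.26 for N8-C4. On average the two forming bonds stand at 26% of their change in bond order. The blind forecast that the transition state would be early holds: this is an early transition state. N8-C4 and C5-C3 are about equally far along at the transition state. Inside the two partners I read a bond order of 2.09 for C5-N2 at the transition state, a bond order of 1.67 for C3-C4 and a bond order of 1.41 for N8-N2.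

What about charge crossing between the molecules? Partner A has given up 0.04 e of charge at the transition state, and partner B has taken up 0.04 e of charge at the transition state.

Now the energies, and I fix the convention: the level is ωB97M-V/def2-TZVP//B3LYP-D3(BJ)/def2-SVP in the gas phase, the energies are given in electronic energy and a barrier is counted from the separated molecules, unless something else is named. I begin with the frontier orbitals. The gap from the HOMO of partner B to the LUMO of partner A at B3LYP-D3(BJ)/def2-SVP, 5.4 eV, is smaller than the gap from the HOMO of partner A to the LUMO of partner B at B3LYP-D3(BJ)/def2-SVP, 5.9 eV.

What does each partner pay to reach its shape at the saddle point? The electronic distortion energy of partner A at B3LYP-D3(BJ)/def2-SVP in the gas phase, 11.7 kcal/mol, is larger than that of partner B, 5.7 kcal/mol. Against that cost stands an electronic interaction energy of -16.3 kcal/mol between the two distorted partners at the transition state at B3LYP-D3(BJ)/def2-SVP in the gas phase.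

I look at the far end of the path next. For the whole step the calculation arrives at a reaction energy that comes to -72.0 kcal/mol in electronic energy between the separate, relaxed molecules of the two sides at ωB97M-V/def2-TZVP//B3LYP-D3(BJ)/def2-SVP in the gas phase.

One question remains: how high is the pass? The computed answer is a barrier that comes to 5.1 kcal/mol in electronic energy above the separated molecules at ωB97M-V/def2-TZVP//B3LYP-D3(BJ)/def2-SVP in the gas phase. The blind forecast of 15.0 kcal/mol for the barrier in electronic energy above the separated molecules at ωB97M-V/def2-TZVP//B3LYP-D3(BJ)/def2-SVP in the gas phase turned out 9.9 kcal/mol too high.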